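Read from `CC[CH:9]=[C:2]=O.CC(C)(C)C=[C:4]=[O:5]>>CC[C@H:9]1[C:2](=O)[O:5]/[C:4]1=C/C(C)(C)C`, the bonds that have to be made are C9-C4 and C2-O5, and the bonds that have to drop to a single bond are C9-C2 and C4-O5. The step drawn here, read from left to right, is a [2+2] cycloaddition of two ketenes to a 4-alkylidene beta-lactone (the diketene type). One partner is ethylketene, `CC[CH:9]=[C:2]=O`: C9 carries an ethyl group and one hydrogen and is double-bonded to C2, and C2 is in turn double-bonded to an unlabelled oxygen. The other partner is tert-butylketene, `CC(C)(C)C=[C:4]=[O:5]`: C4 is double-bonded to O5 and also to an unlabelled carbon, and that carbon carries a tert-butyl group and one hydrogen. The two ketenes do not react at the same kind of bond. In ethylketene the reacting double bond is the carbon-carbon one, C9-C2, and the carbon-oxygen double bond at C2 stays as drawn. In tert-butylketene the reacting double bond is the carbon-oxygen one, C4-O5, and the carbon-carbon double bond at C4 stays as drawn. What is new in the product, `CC[C@H:9]1[C:2](=O)[O:5]/[C:4]1=C/C(C)(C)C`, is a four-membered ring of C9, C2, O5 and C4. In that ring O5 is the ring oxygen and C2 bears the carbonyl oxygen outside the ring. C4 bears the double bond outside the ring to the carbon with the tert-butyl group, drawn with that group and O5 on opposite sides. C9 keeps its ethyl group and hydrogen and is drawn as a stereocentre of one configuration. Counted from the separated molecules: electronic energies, gas phase, geometries from B3LYP-D3(BJ)/def2-SVP throughout. This step's barrier is 21.9 kcal/mol at B3LYP-D3(BJ)/def2-SVP and 24.6 kcal/mol at B3LYP-D3(BJ)/def2-TZVP: it moves by +2.7 kcal/mol. Of its class 266 steps are computed alike: for them that move has a median of +2.5 kcal/mol, and eight of ten lie between +1.2 kcal/mol and +3.4 kcal/mol: this step lies inside that span. For a next step of this class computed alike: add the class's median to the barrier at B3LYP-D3(BJ)/def2-SVP and allow for 1.3 kcal/mol: so near the sum came to the barrier at B3LYP-D3(BJ)/def2-TZVP in eight of ten or more of these steps. Tried on this step: 24.4 kcal/mol expected, 24.6 kcal/mol found at B3LYP-D3(BJ)/def2-TZVP: off by 0.2 kcal/mol, inside the allowance.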